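How high is the barrier of the step below, and how far does that number differ from one level of theory to another on the same structures?

In `COC(=O)[C:4](C)=[N+:6]=[N-:9].c1cc([C:3]#[CH:5])ccn1>>COC(=O)[C@:4]1(C)[N:6]=[N:9][CH:5]=[C:3]1c1ccncc1`, the diazo carbon C4 carries a methyl group and the methyl ester group, and it is bound to N6, which is bound to the end nitrogen N9. N6 bears a formal plus charge and N9 a formal minus charge. On the alkyne, C3 carries a pyridine ring, joined through the ring carbon opposite the ring nitrogen, and C5 is the end carbon with its hydrogen. C4-C3 and N9-C5 are the two new bonds, and they close a five-membered ring of C4, N6, N9, C5 and C3. C4-N6 drops to a single bond, C3-C5 drops from a triple to a double bond, and the product bears no formal charges.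

As drawn, from left to right, this step is a 1,3-dipolar cycloaddition of a diazo compound to an alkyne.

The saddle point and the minima on both sides were optimised at B3LYP-D3(BJ)/def2-SVP, and each further level is a single point on those structures. At the saddle point the reacting atoms form a ring of five atoms, and the carbonyl group on C4 is s-trans. How high is the barrier at the level of the geometry, and what do the other levels give?

Here the level is B3LYP-D3(BJ)/def2-SVP in the gas phase, energies are told in electronic energy and a barrier is measured from the separated molecules, save where something else is named. The calculation gives a 12.4 kcal/mol barrier at B3LYP-D3(BJ)/def2-SVP in the gas phase, in electronic energy, above the separated molecules. For the whole step it has a reaction energy of -47.5 kcal/mol at B3LYP-D3(BJ)/def2-SVP in the gas phase, in electronic energy, between the separate, relaxed molecules of the two sides.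

Now take away the dispersion term. That leaves a 23.0 kcal/mol barrier at B3LYP/def2-SVP//B3LYP-D3(BJ)/def2-SVP in the gas phase, in electronic energy, above the separated molecules. The whole step comes to a reaction energy of -37.7 kcal/mol at B3LYP/def2-SVP//B3LYP-D3(BJ)/def2-SVP in the gas phase, in electronic energy, between the separate, relaxed molecules of the two sides. At B3LYP-D3(BJ)/def2-SVP, in electronic energy, the D3(BJ) dispersion term lowers the barrier, counted from the separated molecules, by 10.6 kcal/mol.

Next comes a change of basis set. This single point yields a 21.8 kcal/mol barrier at B3LYP/6-31G(d)//B3LYP-D3(BJ)/def2-SVP in the gas phase, in electronic energy, above the separated molecules. The step itself stands at a reaction energy of -41.2 kcal/mol at B3LYP/6-31G(d)//B3LYP-D3(BJ)/def2-SVP in the gas phase, in electronic energy, between the separate, relaxed molecules of the two sides. From B3LYP-D3(BJ)/def2-SVP to B3LYP/6-31G(d)//B3LYP-D3(BJ)/def2-SVP the barrier, counted from the separated molecules, rises by 9.4 kcal/mol; both barriers are in electronic energy in the gas phase.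

What does another functional on the same basis set give? The answer is a 12.0 kcal/mol barrier at PBE0-D3(BJ)/def2-SVP//B3LYP-D3(BJ)/def2-SVP in the gas phase, in electronic energy, above the separated molecules. Its figure for the step is a reaction energy of -55.6 kcal/mol at PBE0-D3(BJ)/def2-SVP//B3LYP-D3(BJ)/def2-SVP in the gas phase, in electronic energy, between the separate, relaxed molecules of the two sides. From B3LYP-D3(BJ)/def2-SVP to PBE0-D3(BJ)/def2-SVP//B3LYP-D3(BJ)/def2-SVP the barrier, counted from the separated molecules, moves by 0.4 kcal/mol: the two values count as about the same; both barriers are in electronic energy in the gas phase.

The last level differs from the level of the geometry in both functional and basis set. Here the step has a 19.5 kcal/mol barrier at ωB97X-D/def2-TZVP//B3LYP-D3(BJ)/def2-SVP in the gas phase, in electronic energy, above the separated molecules. Its figure for the whole step is a reaction energy of -47.5 kcal/mol at ωB97X-D/def2-TZVP//B3LYP-D3(BJ)/def2-SVP in the gas phase, in electronic energy, between the separate, relaxed molecules of the two sides. From B3LYP-D3(BJ)/def2-SVP to ωB97X-D/def2-TZVP//B3LYP-D3(BJ)/def2-SVP the barrier, counted from the separated molecules, rises by 7.1 kcal/mol; both barriers are in electronic energy in the gas phase.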